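Take `c1ccc([C:1]([CH:10]=[C:6]=[O:8])=[O:3])cc1.C[C:2]#[CH:4]>>C[c:2]1[o:3][c:1](-c2ccccc2)[cH:10][c:6](=[O:8])[cH:4]1` and tell me: which bonds have to be made and which broken, going by the labels? O3-C2 and C6-C4 have to be made, and no bond breaks outright. The step drawn here, read from left to right, is a [4+2] cycloaddition of an alpha-oxoketene with an alkyne to a 4H-pyran-4-one.

What do you have on the left? One partner is the alpha-oxoketene. Its ketene carbon C6 has a double bond to O8 and a double bond to C10. C10 bears one hydrogen and a single bond to C1, and C1 is a carbonyl carbon with a double bond to O3 and a phenyl group. The other partner is the alkyne, with the triple bond C2-C4, a methyl group on C2 and one hydrogen on C4.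

And on the right? You have one molecule, with a six-membered ring that holds one oxygen. O3 is now the ring oxygen, bonded to C1 and C2. C6 is now the ring carbonyl carbon, bonded to C10 and C4. What has become of the old multiple bonds? O3-C1 drops to a single bond, and so does C10-C6. Written with localised double bonds, C1-C10 rises to a double bond, and C2-C4 is a double bond in place of a triple one.

The energies are electronic, in the gas phase; by reaction energy is meant the difference between the separate, relaxed molecules of the two sides; the two levels differ in how the energy is computed, not in the structures: the geometries are those of B3LYP-D3(BJ)/def2-SVP. The reaction energy of this step is -63.6 kcal/mol at B3LYP-D3(BJ)/def2-SVP, -56.4 kcal/mol at B3LYP-D3(BJ)/def2-TZVP; the shift is +7.2 kcal/mol. Among the 277 steps counted for this class, the median shift is +7.7 kcal/mol and eight of ten fall between +7.0 kcal/mol and +8.8 kcal/mol; this step is among those counted and lies inside that span. As to a further step of the class, the reaction energy at B3LYP-D3(BJ)/def2-TZVP is estimated as the one at B3LYP-D3(BJ)/def2-SVP plus 7.7 kcal/mol; 1.1 kcal/mol is the margin, that span's farthest reach from its median; the margin is on the shift between the two levels alone, not on how accurate either level is. Worked on this step, -63.6 kcal/mol plus 7.7 kcal/mol makes -55.9 kcal/mol, against -56.4 kcal/mol at B3LYP-D3(BJ)/def2-TZVP; the two values lie 0.5 kcal/mol apart, inside the margin.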